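How high is the barrier of this step, and how long are the breaking bonds at its transition state?

Let us begin with what the forecaster could see, and what not. It saw the structures, the bonds that change, the level, the medium and the question asked. It saw no number of the calculation. You can stand where it stood, so look at the drawing with me. The step is drawn as `CC(C)(C)[C@@H:6]1[CH:5]=[CH:4][CH2:8][S@:7](=O)[O:1]1>>CC(C)(C)/[CH:6]=[CH:5]/[CH:4]=[CH2:8].O=[S:7]=[O:1]`.

The step drawn here, read from left to right, is a retro-hetero-Diels-Alder loss of sulfur dioxide from a sultine to a diene.

Read the left side atom by atom. A six-membered ring runs through O1, S7, C8, C4, C5 and C6. C6 carries the tert-butyl group, C8 is a methylene end, and S7 carries a second oxygen outside the ring. Now read the right side. The ring is gone. C8-S7 and C6-O1 break. C4-C5 drops to a single bond, while C8-C4, C5-C6 and O1-S7 rise to double bonds. That leaves a diene with the tert-butyl group on C6, and S7 leaves with O1 and its other oxygen as sulfur dioxide.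

From here the forecaster had only reasoning to go on. The forecaster reasoned that such a ring should be weakly bound and that the tert-butyl group should stabilise partial positive character on C6. The forecaster concluded that both points should ease the barrier. It expected C6-O1 to be mostly broken at the transition state. The forecaster argued that C8-S7 should be the longer of the two, since it pictured sulfur bonds as long to begin with. The forecaster concluded that both bonds would be substantially extended while the diene would not yet be conjugated, and that the transition state should lie centrally between reactant and fragments.

Now let us walk along the computed path. The path has a single stage.

Take the distances one bond at a time, starting with the carbon-sulfur bond. The ring has a C8-S7 distance of 1.85 Å at the reactant end of the path, and the saddle point has a C8-S7 distance of 2.24 Å at the transition state.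

The forecast of 2.45 Å for C8-S7 was 0.21 Å too long.

The carbon-oxygen bond comes next, with a C6-O1 distance of 1.45 Å at the reactant end of the path and a C6-O1 distance of 2.00 Å at the transition state.

The forecast of 2.10 Å for C6-O1 was 0.10 Å too long, which counts as a hit.

Distances alone leave open how far each bond has come, so we turn to bond orders. By bond order is meant the Wiberg bond order in the IAO basis, by charge the IAO charge, at B3LYP-D3(BJ)/def2-SVP. The bond order of C8-S7 at the transition state, 0.43, and that of C6-O1, 0.38, are about the same. Along the carbon chain, the saddle point shows a bond order of 1.35 for C8-C4 at the transition state, a bond order of 1.36 for C5-C6 and a bond order of 1.49 for C4-C5. In the calculation, C8-S7 has covered 51% of the way to its product bond order, and C6-O1 has covered 59% of the way to its product bond order. On average the two breaking bonds stand at 55% of their change in bond order.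

The blind forecast that the transition state would be central holds: the transition state is central.

That brings us to the energies, the part of your question still open. The level is B3LYP-D3(BJ)/def2-TZVP//B3LYP-D3(BJ)/def2-SVP in the gas phase and the energies are given in electronic energy, unless something else is named; a barrier is counted from the minimum at the reactant end of the path. The two ends of the path are separated by a reaction energy of -0.8 kcal/mol in electronic energy between the minima at the two ends of the path at B3LYP-D3(BJ)/def2-TZVP//B3LYP-D3(BJ)/def2-SVP in the gas phase.

A word on the medium, using a polar and a nonpolar solvent. Going from the gas phase to the SMD (solvation model based on density) continuum model of acetonitrile at B3LYP-D3(BJ)/def2-SVP, in electronic energy, moves the barrier, counted from the reactant at its lowest located minimum, by 0.1 kcal/mol, which counts as about the same. Likewise, going from the gas phase to the SMD (solvation model based on density) continuum model of toluene at B3LYP-D3(BJ)/def2-SVP, in electronic energy, moves the barrier, counted from the reactant at its lowest located minimum, by 0.0 kcal/mol, which counts as about the same.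

Last comes the height of the climb itself, method by method. The barrier in electronic energy above the minimum at the reactant end of the path in the gas phase, always with the saddle point and the minima on both sides as optimised at B3LYP-D3(BJ)/def2-SVP, comes to 17.8 kcal/mol at B3LYP-D3(BJ)/def2-SVP, 21.5 kcal/mol at M06-2X/def2-TZVP, 21.2 kcal/mol at ωB97M-V/def2-TZVP, 25.2 kcal/mol at ωB97X-D/def2-SVP and 12.4 kcal/mol at B3LYP-D3(BJ)/def2-TZVP.

The blind forecast of 24.0 kcal/mol for the barrier in electronic energy above the minimum at the reactant end of the path at B3LYP-D3(BJ)/def2-TZVP//B3LYP-D3(BJ)/def2-SVP in the gas phase was 11.6 kcal/mol too high. On the same geometries ωB97M-V/def2-TZVP gives this step a reaction energy of +5.0 kcal/mol. Whether the step is uphill or downhill therefore depends on the level.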